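`Fc1ccc([C@H:6]([CH:4]=[CH2:7])[O:5][C:9](C(F)(F)F)=[NH:2])cc1`

N2-C7 has to be made and O5-C6 has to be broken in the step drawn as `Fc1ccc([C@H:6]([CH:4]=[CH2:7])[O:5][C:9](C(F)(F)F)=[NH:2])cc1>>Fc1ccc(/[CH:6]=[CH:4]/[CH2:7][NH:2][C:9](C(F)(F)F)=[O:5])cc1`. As drawn, from left to right, this step is a [3,3]-sigmatropic rearrangement of an allylic imidate to an amide (the Overman type). The reactant is built around C6, a stereocentre that bears one hydrogen, a phenyl ring with fluorine para to C6, O5 and C4. C4 carries one hydrogen and is joined by a double bond to C7, the terminal methylene carbon. O5 links C6 to C9, and C9 bears a trifluoromethyl group and a double bond to N2, which carries one hydrogen. Read along the chain, N2, C9, O5, C6, C4 and C7 are the six reacting atoms, with N2 and C7 at its two ends. At the saddle point they form a ring, chair in shape. The double bonds change places along this chain: N2-C9 drops to a single bond, C9-O5 rises to a double bond, C4-C7 drops to a single bond and C6-C4 rises to a double bond. What is new in the product is an amide and an alkene: N2 now bears C7 and one hydrogen, O5 is the carbonyl oxygen on C9, C7 is a methylene group between N2 and C4, and the double bond between C6 and C4 is drawn trans, with C6 no longer a stereocentre. The two barriers are taken from the reactant at its lowest located minimum; one level serves throughout, B3LYP-D3(BJ)/def2-SVP in the gas phase, for geometries and harmonic frequencies too; in this class one molecule passes through the saddle point. A barrier with zero-point energy is the electronic barrier plus the change in the energy that vibrations retain at absolute zero. This step's barrier: 26.7 kcal/mol in electronic energy, 25.6 kcal/mol with zero-point energy; the correction is -1.1 kcal/mol. 226 of this class's steps give a median correction of -1.2 kcal/mol; their middle four fifths span -1.7 kcal/mol to -0.9 kcal/mol; the step told here lies inside that range. Taking 1.2 kcal/mol off the electronic barrier of each of these steps gave the one with zero-point energy to within 0.5 kcal/mol in at least four cases in five: the margin to keep. Applied here the rule yields 25.5 kcal/mol, the calculation 25.6 kcal/mol; that leaves 0.1 kcal/mol, which is inside the margin.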